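The ring of atoms in which the bonds change, at the saddle point of `COC(=O)[N-:1]/[N+:8](C)=[N:3]/C.CO[C:5]#[CH:6]>>COC(=O)[N:1]1[N:8](C)[N:3](C)[CH:6]=[C:5]1OC`, holds five atoms: N1, N8, N3, C6 and C5. As drawn, from left to right, this step is a 1,3-dipolar cycloaddition of an azimine to an alkyne.

What does `C/[N:3]=[N+:8](\C)[N-:1]C(=O)OC` bring to that ring? It brings an open chain of three nitrogen atoms. N1, at one end, carries a formal negative charge and the methyl ester group, bound through its carbonyl carbon. N8, in the middle, carries a formal positive charge and a methyl group, and a double bond joins it to N3. N3, at the other end, carries a methyl group of its own.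

And what does `[CH:6]#[C:5]OC` bring? It brings two carbon atoms joined by a triple bond. C5 carries a methoxy group, bound through its oxygen, and C6 carries a hydrogen.

Which ends meet? Two bonds form, both between nitrogen and carbon. At the methyl-bearing end of the chain, N3-C6 forms. At the ester-bearing end, N1-C5 forms.

What becomes of the multiple bonds? N3-N8 drops to a single bond, and C6-C5 drops to a double bond. N8-N1 is drawn as a single bond on both sides of the arrow.

What is new in `COC(=O)[N:1]1[C:5](OC)=[CH:6][N:3](C)[N:8]1C`? It is a neutral five-membered ring of three nitrogen atoms in a row and two carbon atoms, and the two formal charges of the chain are gone. Each ring nitrogen now has three single bonds, N1 to the ester group among them, while C5 bears the methoxy group and C6 its hydrogen.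

B3LYP-D3(BJ)/def2-SVP, gas phase, for energies, geometries and harmonic frequencies alike; in this class two molecules meet at the saddle point, and both barriers count from the separated molecules. Zero-point energy is what a molecule's vibrations keep at absolute zero; a barrier takes in its change from starting point to saddle point. This reaction's barrier: 6.5 kcal/mol in electronic energy, 7.6 kcal/mol with zero-point energy; the correction is +1.1 kcal/mol. Over 338 counted reactions of the class: a median of +1.0 kcal/mol, +0.7 kcal/mol to +1.3 kcal/mol for four in five. Among these reactions a correction of +1.0 kcal/mol brought the electronic barrier to the one with zero-point energy, within a margin of 0.3 kcal/mol, in at least four cases in five. For this reaction the sum is 7.5 kcal/mol, the computed barrier 7.6 kcal/mol: a gap of 0.1 kcal/mol, inside the margin. With the geometries unchanged, a better level, ωB97M-V/def2-TZVP, gives this step an electronic barrier of 14.8 kcal/mol.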